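Let us begin with what the forecaster could see and what it could not. It had the structures and the bonds that change, and it had no number of the calculation. We put the step on the board: `[C@@H]1(O)[C@@H]([C@H](O[C@H]1n1c2c(c(ncn2)NCc2[cH:7][cH:9][c:4](cc2)OC(F)(F)F)nc1)CO)O.[CH3:3]>>[CH3:3][C@@H:9]1[C:4](=CC=C(CNc2ncnc3n([C@H]4[C@@H]([C@@H]([C@@H](CO)O4)O)O)cnc32)[CH:7]1)OC(F)(F)F`. The change drawn is an attack of a small carbon radical at a ring carbon of a six-membered aromatic ring.

Let us read the drawing. The substrate has a six-membered benzene ring at the end of an aminomethyl arm. C4 of that ring bears the trifluoromethoxy group, C9 is its neighbour and carries hydrogen, and C7 lies on the other side of C9. One bond forms, C9-C3, between that ring carbon and the methyl radical. In the drawn product C9 is a saturated carbon, C7-C9 and C9-C4 drop to single bonds, and the unpaired electron stands on C7.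

Now we retell the forecaster's reasoning. The forecaster reasoned that a small, reactive, nearly neutral radical should feel substituents only weakly. It thought the trifluoromethoxy group would withdraw through its bonds and donate only weakly through oxygen. C9 should then behave much like a carbon of unsubstituted benzene. The forecaster judged that the electronic barrier would pay for partly giving up the ring's aromatic character. It reasoned that joining two species into one should add an entropy penalty to the free energy. It expected new soft modes to offset part of that penalty. The forecaster judged the addition to be only mildly exothermic. It expected an early transition state and a long forming bond.

Over to the calculation. For everything that comes now, gas-phase free energy (low modes treated after Grimme, 1 atm and 298 K) is meant, measured from the separate molecules. The source of energies and structures is OrbMol v2, which is a neural network potential.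

For the addition at C9 we have a barrier that comes to 18.9 kcal/mol. The blind forecast of 18.0 kcal/mol for the barrier lies 0.9 kcal/mol under the calculated value. The step as a whole shows a reaction energy that comes to -3.4 kcal/mol between the separate, relaxed molecules of both sides. The path was followed from one initial conformer.

Next we look at the two ring bonds around the attacked carbon. The computation finds C7-C9 at 1.39 Å in the path's first minimum and C9-C4 at 1.38 Å at the path's reactant end. Beside them we set C7-C9 at 1.41 Å at the transition state and C9-C4 at 1.41 Å in the transition structure. The third picture has C7-C9 at 1.50 Å at the product end of the path and C9-C4 at 1.49 Å at the product end of the path, beside C9-C3 at 1.54 Å at the product end.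

That leaves the new bond, and the optimised structure has a C9-C3 separation of 2.17 Å in the transition structure. The guess of 2.27 Å for C9-C3 is 0.10 Å longer than the calculated value. The potential was trained to match ωB97M-V/def2-TZVPD. The energy of the separated reactants was raised by four tenths of a kcal/mol, a correction fitted to DFT on like steps.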